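`O=C(C(F)(F)F)[C:6]1=[CH:11][CH:3]=[CH:10][CH2:1][CH2:13]1.N#C/[CH:9]=[CH:8]\C#N`

A trifluoroacetyl group sits on C6 and a cyano group on each of C8 and C9 in the reaction `O=C(C(F)(F)F)[C:6]1=[CH:11][CH:3]=[CH:10][CH2:1][CH2:13]1.N#C/[CH:9]=[CH:8]\C#N>>O=C(C(F)(F)F)[c:6]1[cH:11][cH:3][cH:10][cH:1][cH:13]1.N#C[CH2:9][CH2:8]C#N`. The step drawn here, read from left to right, is a transfer of two hydrogens from a dihydroarene to an alkene, drawn as one step. The six-membered ring of the ketone runs C6, C11, C3, C10, C1, C13 and back to C6. Its two double bonds are C6-C11 and C3-C10, joined through C11-C3, and its two saturated ring atoms, C1 and C13, are bonded to each other. C1 bears H1 and one further hydrogen; C13 bears H13 and one further hydrogen. C13 is the ring neighbour of C6, so the trifluoroacetyl group stands one atom away from a carbon that gives up a hydrogen. The other ring neighbour of C1 is C10, which bears one hydrogen and no other group. In the alkene, C9 and C8 each bear one hydrogen and one cyano group, and the two cyano groups stand cis across the double bond as drawn. Four bonds to hydrogen change: H1-C1 and C13-H13 break, and H1-C9 and H13-C8 form. H1 thus passes from C1 to C9, and H13 from C13 to C8. No carbon-carbon bond forms or breaks. C9-C8 drops to a single bond. In the ring, C1-C13, C1-C10, C13-C6 and C11-C3 gain double-bond character, and C6-C11 and C3-C10 drop from the double bonds of the diene to ring bonds of the new benzene ring. That ring carries the trifluoroacetyl group on C6, and C9 and C8 are now methylene carbons, each with its cyano group. Counted from the separated molecules: electronic energies, gas phase, geometries from B3LYP-D3(BJ)/def2-SVP throughout. This step's barrier is 28.8 kcal/mol at M06-2X/def2-TZVP and 29.9 kcal/mol at ωB97M-V/def2-TZVP: it moves by +1.1 kcal/mol. Among the 33 steps of its class computed alike the median move is +1.3 kcal/mol; between +0.9 kcal/mol and +1.7 kcal/mol lie eight of ten: this step lies inside that span. What to allow for on a next step of this class computed alike: 0.4 kcal/mol around the barrier at M06-2X/def2-TZVP with the class's median added, as in eight of ten or more of these steps. On this step itself 28.8 kcal/mol with the median added gives 30.1 kcal/mol, 0.2 kcal/mol from the 29.9 kcal/mol at ωB97M-V/def2-TZVP: within that allowance; without the median added the miss is 1.1 kcal/mol; this step is itself among the 33 steps counted.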